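`C1CC[S:3]C1.C[CH:1](C)[Br:7]`

On the halide side of this case, C1 carries two methyl groups, one hydrogen and Br7. On the sulfide side, S3 is bonded to two methylene carbons of its ring. That ring is saturated and has five atoms, four of them carbon. The reaction as drawn is `C1CC[S:3]C1.C[CH:1](C)[Br:7]>>C[CH:1](C)[S+:3]1CCCC1.[Br-:7]`. The step drawn here, read from left to right, is a bimolecular alkylation of a sulfide by an alkyl halide to a sulfonium salt. The left side holds two neutral molecules, and the right side holds a cation with its formal positive charge on S3 beside a bromide anion. S3-C1 forms and C1-Br7 breaks.

What would one expect from these structures alone? The forecaster reasoned that separating charge from a neutral pair should cost energy. It reasoned too that the two methyl groups on C1 should raise the barrier. The forecaster judged that breaking the carbon-bromine bond would be the costlier motion, so that bond should change earlier than the sulfur-carbon bond. The forecaster thought that a neutral pair becoming an ion pair would make the step endothermic, so the transition state should lie late. The forecaster expected a single stage with no intermediate.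

For the discussion that follows, unless something else is named, an energy here is an electronic energy at B3LYP-D3(BJ)/ma-def2-SVP (with p functions on hydrogen) in a conductor-like polarizable continuum model of acetonitrile, and a barrier is counted from the complex of the two partners; the geometries were optimised in that medium too. In the same way, by bond order is meant the Wiberg bond order in the IAO basis.

Where on the path does the transition state lie? The transition state lies at 46% of the stretch of the path in which the bonds change. The blind forecast that the transition state would be late does not hold: the two forming and breaking bonds have made 45% of their change in bond order at the transition state, on average: by that measure (under 40% early, over 60% late) it is central; where it lies on the way, in per cent of the stretch, is another measure.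

How high does that saddle point stand? The calculation gives a 21.3 kcal/mol barrier in electronic energy above the complex of the two partners at ωB97M-V/def2-TZVP//B3LYP-D3(BJ)/ma-def2-SVP (with p functions on hydrogen) in a conductor-like polarizable continuum model of acetonitrile. Beside it stands a 15.1 kcal/mol barrier in electronic energy above the complex of the two partners at B3LYP-D3(BJ)/ma-def2-SVP (with p functions on hydrogen) in a conductor-like polarizable continuum model of acetonitrile. The blind forecast of 24.0 kcal/mol for the barrier in electronic energy above the complex of the two partners at B3LYP-D3(BJ)/ma-def2-SVP (with p functions on hydrogen) in a conductor-like polarizable continuum model of acetonitrile came out 8.9 kcal/mol too high.

Do the two bonds change at once or one after the other? C1-Br7 is half changed at 39% of the stretch of the path in which the bonds change, and S3-C1 is half changed at 61% of that stretch. C1-Br7 is further along than S3-C1 at the transition state. The blind forecast that C1-Br7 would change before S3-C1 along the path has the numbers leaning in its favour: they put C1-Br7 ahead, though not by enough on every measure for a firm call. Then there is the shape of the path as a whole: the forecast that the path would run in one stage holds: along the path the bonds change in one stage.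

For S3-C1 and C1-Br7 in the middle of the stretch, at 50% of the stretch of the path in which the bonds change the electronic energy at B3LYP-D3(BJ)/ma-def2-SVP (with p functions on hydrogen) in a conductor-like polarizable continuum model of acetonitrile is 15.0 kcal/mol above the complex of the two partners, with S3-C1 at 2.66 Å (bond order 0.32), C1-Br7 at 2.72 Å (0.32). The same two bonds, S3-C1 and C1-Br7, are worth reading once more further along: at 99% of that stretch the energy is -1.1 kcal/mol, with S3-C1 at 2.04 Å (bond order 0.84), C1-Br7 at 3.20 Å (0.03).

The point at 99% of that stretch is not the path's end: its energy stands 9.2 kcal/mol above the minimum at the product end of the path. The calculation gives a -10.3 kcal/mol reaction energy in electronic energy between the minima at the two ends of the path at B3LYP-D3(BJ)/ma-def2-SVP (with p functions on hydrogen) in a conductor-like polarizable continuum model of acetonitrile. At this level and between those minima, the blind forecast that the step would be endothermic does not hold.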